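Which bonds have to be made and broken in `FC(F)(F)c1ccc([C:1]2=[CH:7][C@H:3]3O[C@@H:6]2[CH:5]=[CH:9]3)cc1>>FC(F)(F)c1ccc(-[c:1]2[cH:7][cH:3]o[cH:6]2)cc1.[CH:9]#[CH:5]`?

The step drawn here, read from left to right, is a retro-Diels-Alder loss of an alkyne from a 7-oxanorbornadiene to a furan. Two bonds break, C3-C9 and C6-C5. No new bond joins two atoms that are unjoined in the reactant, and the remaining changes lie in the order of bonds already present.

What is the reactant? The molecule `FC(F)(F)c1ccc([C:1]2=[CH:7][C@@H:3]3[CH:9]=[CH:5][C@H:6]2O3)cc1` is a bicycle with two bridgehead carbons, C3 and C6. Three bridges link them. The oxygen atom is a one-atom bridge, and the other two bridges hold two carbons each. C3 is bonded to C7 and C9, C6 to C1 and C5, and each two-carbon bridge contains one double bond, C7-C1 on one side and C5-C9 on the other. The six carbons form a six-membered ring, and the oxygen atom spans it to close two five-membered rings.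

What sits at these atoms? C1 bears a phenyl ring with a trifluoromethyl group para to C1, and it carries no hydrogen. C3, C6, C7, C5 and C9 each bear one hydrogen. C3 and C6 are drawn as stereocentres, and each also bears the oxygen atom.

What is new in the products? With C3-C9 and C6-C5 broken, C5 and C9 form a separate molecule: C5-C9 rises to a triple bond in ethyne, `C#C`. The oxygen atom, C3, C7, C1 and C6 now form the five-membered ring of the furan `FC(F)(F)c1ccc(-[c:1]2[cH:7][cH:3]o[cH:6]2)cc1`. In its drawing with alternating bonds, C3-C7 and C1-C6 each rise to a double bond and C7-C1 drops to a single bond. The substituted phenyl ring stands on C1, and C3 and C6 are stereocentres no more.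

Electronic energies in the gas phase, barriers from the reactant at its lowest located minimum; both levels on geometries from B3LYP-D3(BJ)/def2-SVP. At B3LYP/def2-SVP this step's barrier is 37.1 kcal/mol, at B3LYP-D3(BJ)/def2-SVP 36.8 kcal/mol: a move by -0.3 kcal/mol. Over 153 steps of the class, computed alike, that change has a median of -0.1 kcal/mol; its middle eight tenths run from -0.5 kcal/mol to +0.7 kcal/mol: this step lies inside that span. Between B3LYP/def2-SVP and B3LYP-D3(BJ)/def2-SVP the class's median move is small, -0.1 kcal/mol: on a next step of this class computed alike it is the allowance that counts: 0.8 kcal/mol around the barrier at B3LYP/def2-SVP with the median added, as in eight of ten or more of these steps. On this step itself 37.1 kcal/mol with the median added gives 37.0 kcal/mol, 0.2 kcal/mol from the 36.8 kcal/mol at B3LYP-D3(BJ)/def2-SVP: within that allowance.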